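`C(=O)(O)c1ccc(/C=C2\SC([N:5](C2=O)[CH2:3])=S)cc1.C([CH:6]=[CH2:1])#N`

The forecaster thought at once of the unpaired electron on C3 in `C(=O)(O)c1ccc(/C=C2\SC([N:5](C2=O)[CH2:3])=S)cc1.C([CH:6]=[CH2:1])#N>>S1C(=S)[N:5]([CH2:3][CH2:1][CH:6]C#N)C(/C1=C/c1ccc(cc1)C(=O)O)=O`. As drawn, the step is an addition of a carbon radical to an alkene that bears an acceptor group.

The forecaster reasoned that the step should be clearly exothermic, because a sigma bond would replace a pi bond and the cyano group would stabilise the new radical on C6. It reasoned that the lone pair on N5 could make the radical at C3 nucleophilic and well matched to the acrylonitrile. It thought that the flanking carbonyl and thiocarbonyl groups would draw that lone pair away, and that the radical should therefore stay fairly reactive with only modest nucleophilic character. It thought that the primary radical centre and the unsubstituted terminal carbon should add almost no penalty. The forecaster judged that polar assistance from the cyano group should lower the intrinsic barrier of the addition. The forecaster assumed that the substrate and the acrylonitrile should attract each other through dispersion and dipole contacts before reacting. It reasoned that some of this binding would be lost at the saddle point, and that this loss should raise the barrier. The forecaster inferred that a step this exothermic should have an early transition state, and that the forming bond should be long there.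

The drawn structures place the radical carbon C3 on the ring nitrogen N5. C1 and C6 make up the double bond of the acrylonitrile, and the cyano group stands on C6. The one bond drawn as forming is C3-C1, and C1-C6 turns into a single bond.

The energies and structures were obtained with a neural network potential named OrbMol v2. Gas-phase electronic energy is meant, counted from the partners' complex.

For the climb to the transition state, the calculation finds a barrier of 6.1 kcal/mol. The blind guess of 7.0 kcal/mol for the barrier came out 0.9 kcal/mol too high. The energy balance of the whole step comes to a -25.0 kcal/mol reaction energy from the first minimum to the last. Only one starting conformer and arrangement of the partners was followed.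

The geometry comes next, beginning with the double bond of the acrylonitrile, which has C1-C6 of length 1.33 Å at the reactant end, then C1-C6 measuring 1.36 Å in the transition structure and C1-C6 measuring 1.49 Å in the path's last minimum. The ring nitrogen's bond to the radical carbon shows N5-C3 at 1.37 Å at the path's reactant end, then N5-C3 measuring 1.38 Å in the transition structure and N5-C3 measuring 1.45 Å at the product end. The new bond itself has C3-C1 of length 1.54 Å at the product end of the path, against C3-C1 measuring 2.27 Å in the transition structure. The forecast of 2.30 Å for C3-C1 proved 0.03 Å too long. The potential was fitted to ωB97M-V/def2-TZVPD.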